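Which ring of atoms do you watch here? Five reacting atoms form it at the saddle point, and you can pick them out of the reaction as drawn: `COC(=O)[N-:2]/[N+:6](C)=[N:1]/C.C[Se][CH:4]=[CH2:9]>>COC(=O)[N:2]1[N:6](C)[N:1](C)[CH2:9][C@H:4]1[Se]C`. The step drawn here, read from left to right, is a 1,3-dipolar cycloaddition of an azimine to an alkene. Take the azimine: what is it made of? A chain of three nitrogens. N2 at one end bears the methoxycarbonyl group and the negative formal charge, N6 in the middle bears a methyl group and the positive formal charge, and N1 at the other end bears a methyl group and is double-bonded to N6. And the alkene? C4 bears a hydrogen and the methylseleno group, and C9 is a methylene end. The saddle point is the exo one, with methylseleno as the reference group. Which bonds change? Two bonds form, N1-C9 and N2-C4. N1-N6 drops to a single bond, and C9-C4 drops to a single bond. The product is an uncharged five-membered ring of three nitrogens and two carbons, with C4 as a stereocentre. In this class two molecules meet at the saddle point; its barriers here are measured from the separated molecules, at B3LYP-D3(BJ)/def2-SVP, gas phase, on that level's own geometries and harmonic frequencies. A barrier with zero-point energy is the electronic barrier plus the change in the energy that vibrations retain at absolute zero. A correction of +1.1 kcal/mol leads from this step's barrier of 5.8 kcal/mol in electronic energy to 6.9 kcal/mol with zero-point energy. Counted over 198 of the class's steps, the correction has a median of +1.6 kcal/mol; the middle four fifths reach from +1.2 kcal/mol to +2.0 kcal/mol; the step told here lies under that range. The rule to carry over: electronic barrier plus 1.6 kcal/mol gives the barrier with zero-point energy, within 0.4 kcal/mol for at least four in five counted steps. 5.8 kcal/mol plus 1.6 kcal/mol makes 7.4 kcal/mol; computed: 6.9 kcal/mol; the gap, 0.5 kcal/mol, lies outside the margin. B3LYP-D3(BJ)/def2-SVP puts this step's electronic barrier too low: on the same geometries ωB97M-V/def2-TZVP gives 13.6 kcal/mol.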